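The forecaster pictured a group transfer on seeing `[NH:2]=[CH2:1].C=C(N)[CH:6]([NH2:9])[CH3:3]>>C=C(N)[CH:6]=[CH2:3].[NH2:2][CH2:1][NH2:9]`. Partner A is `[CH2:1]=[NH:2]`, which bears C1 and N2, and partner B is `C=C(N)[CH:6]([CH3:3])[NH2:9]`, which bears C3, H3, C6 and N9. On the right of the arrow stand the diene `[CH2:3]=[CH:6]C(=C)N` and the diamine `[NH2:2][CH2:1][NH2:9]`. In partner B, the amino group N9 sits on C6, and H3 sits on the neighbouring methyl carbon C3. C6 also carries a vinyl group with an amino group on its inner carbon. Two bonds form, C1-N9 and N2-H3, and two break, H3-C3 and N9-C6. C1-N2 drops to a single bond and C6-C3 rises to a double bond. The atoms C1, N2, H3, C3, C6 and N9 make a ring of six atoms at the transition state.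

The forecaster reasoned that C1 would take up N9 while N2 would pick up H3 from C3. It reasoned that the new double bond between C3 and C6 would enter conjugation with the vinyl group and that part of this gain would be felt at the transition state. The forecaster judged that a carbon-nitrogen sigma bond and a carbon-hydrogen sigma bond would both have to give way in one transition state. The forecaster concluded that this cost should outweigh the conjugation. The forecaster assumed that bond breaking and bond forming would balance and that the overall energy change would stay close to neutral. The forecaster expected a central transition state, with the forming C1-N9 and the breaking N9-C6 stretched to similar lengths.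

For the energies that follow, unless something else is named, an energy here is an electronic energy at B3LYP-D3(BJ)/def2-SVP in the gas phase, and a barrier is counted from the complex of the two partners. How high does the climb go? The calculation gives a barrier of 51.2 kcal/mol in electronic energy above the complex of the two partners at B3LYP-D3(BJ)/def2-SVP in the gas phase. The blind forecast of 37.0 kcal/mol for the barrier in electronic energy above the complex of the two partners at B3LYP-D3(BJ)/def2-SVP in the gas phase came out 14.2 kcal/mol too low. On the bending of the two partners, the electronic distortion energy of partner B at B3LYP-D3(BJ)/def2-SVP in the gas phase, 51.4 kcal/mol, is larger than that of partner A, 22.3 kcal/mol. Against that distortion stands an electronic interaction energy of -23.7 kcal/mol between the two distorted partners at the transition state at B3LYP-D3(BJ)/def2-SVP in the gas phase. The step as a whole comes with a -3.9 kcal/mol reaction energy in electronic energy between the minima at the two ends of the path at B3LYP-D3(BJ)/def2-SVP in the gas phase.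

The frontier orbitals come next. Partner A has the HOMO of partner A at -7.3 eV and the LUMO of partner A at -0.4 eV. Partner B has the HOMO of partner B at -5.7 eV and the LUMO of partner B at 0.7 eV. Between the two molecules, the gap from the HOMO of partner B to the LUMO of partner A, 5.3 eV, is smaller than the gap from the HOMO of partner A to the LUMO of partner B, 8.0 eV.

The geometry of the new bond to N9 sets C1-N9 at 1.47 Å at the product end of the path beside C1-N9 at 1.63 Å at the transition state. The forecast of 1.95 Å for C1-N9 came out 0.32 Å too long. The old bond to N9 has N9-C6 at 1.47 Å at the reactant end of the path beside N9-C6 at 1.56 Å at the transition state. The forecast of 1.95 Å for N9-C6 came out 0.39 Å too long. In the transfer of H3, the optimised structure has H3-C3 at 1.57 Å and N2-H3 at 1.21 Å.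

By bond order is meant the Wiberg bond order in the IAO basis, by charge the IAO charge. On the flow of charge, partner B has given up 0.15 e of charge at the transition state, and partner A has taken up 0.15 e of charge at the transition state. The migrating nitrogen carries -0.55 e on N9 at the reactant end of the path and -0.26 e on N9 at the transition state. The receiving nitrogen carries -0.41 e on N2 at the reactant end of the path and -0.59 e on N2 at the transition state.

Around N9 the structure has a C1-N9 bond order of 0.75 and an N9-C6 bond order of 0.86. Around H3 it has an N2-H3 bond order of 0.54 and an H3-C3 bond order of 0.38. The two bonds of changing multiplicity have a C1-N2 bond order of 1.25 and a C6-C3 bond order of 1.08. For the bonds around N9, C1-N9 stands at 75% of its change in bond order, and N9-C6 stands at 15% of its change in bond order. For the bonds around H3, N2-H3 stands at 58% of its change in bond order, and H3-C3 stands at 60% of its change in bond order. The path runs in one stage. Along the path N9-C6 lags behind C1-N9. Along the path H3-C3 and N2-H3 change together. On average the four forming and breaking bonds stand at 52% of their change in bond order at the transition state. The blind forecast that the transition state would be central holds: this is a central transition state.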